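Seeing `NC[C:6]1(O)[O:8][NH:5]1`, the forecaster thought of a three-membered ring that opens by giving up one of its bonds. The ring as drawn holds C6, O8 and N5. C6 also bears a hydroxyl group and an aminomethyl group. In the product `[H]/[O+]=[C:6](/CN)[NH:5][O-:8]` the bond C6-O8 breaks, O8 stays on N5 with a formal negative charge, and the hydroxyl oxygen carries a formal positive charge.

What would help the opening? The forecaster reasoned that the small ring should give way readily and that its carbon-oxygen bond should be a weak one. It reasoned that a lone pair of the hydroxyl oxygen would push toward C6 as the bond stretches, and that the lone pair on N5 could assist in the same way.

What would hinder it? The forecaster argued that separating charge with no surrounding medium should be costly. It thought that the aminomethyl group would offer scant help, and that the neighbouring nitrogen would relieve the charge on O8 only weakly.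

Where would that leave the saddle point? The forecaster expected a product higher in energy than the ring, and it inferred that the transition state should come late. The breaking bond was expected to be stretched a long way by then. For the barrier, the forecaster judged that the helping factors would offset a good part of the cost of charge separation.

How long is the breaking bond? The optimised structures have C6-O8 at 1.39 Å at the reactant end of the path and C6-O8 at 1.97 Å at the transition state. On that distance, the forecast of 2.05 Å for C6-O8 is 0.08 Å longer than the calculated value and counts as a hit. The saddle point, in which the reacting atoms form a ring of three atoms, carries a single imaginary frequency of 560i cm-1.

How far has the bonding changed there? A convention comes in here: bond orders are Wiberg bond orders in the IAO basis and charges are IAO charges, at B3LYP-D3(BJ)/def2-SVP. The analysis of the saddle point shows C6-O8 with a bond order of 0.33 at the transition state and C6-N5 with a bond order of 1.27. In terms of progress, C6-O8 stands at 88% of its change in bond order, and along the path the bonds change in one stage. The blind forecast that the transition state would be late holds: the saddle point is late.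

Where does the charge go? The oxygen passes from O8 with a charge of -0.37 e at the reactant end of the path to O8 with a charge of -0.59 e at the transition state. The carbon is found as C6 with a charge of 0.49 e at the reactant end of the path and as C6 with a charge of 0.49 e at the transition state.

How high is the climb, and where does the path end? For the energies, unless something else is named, an energy here is an electronic energy at ωB97M-V/def2-TZVP on geometries from B3LYP-D3(BJ)/def2-SVP in the gas phase, and a barrier is counted from the minimum at the reactant end of the path. Between ring and open form the calculation gives a reaction energy of -4.3 kcal/mol in electronic energy between the minima at the two ends of the path at ωB97M-V/def2-TZVP//B3LYP-D3(BJ)/def2-SVP in the gas phase. At this level, the forecast of a product higher in energy than the ring does not hold. The opening of the ring meets a 38.6 kcal/mol barrier in electronic energy above the minimum at the reactant end of the path at ωB97M-V/def2-TZVP//B3LYP-D3(BJ)/def2-SVP in the gas phase. As to its height, the blind forecast of 28.0 kcal/mol for the barrier in electronic energy above the minimum at the reactant end of the path at ωB97M-V/def2-TZVP//B3LYP-D3(BJ)/def2-SVP in the gas phase lies 10.6 kcal/mol under the calculated value.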